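Bonds to make and break in `C/[N:4]=[C:1](\c1ccc(-c2ccco2)cc1)[N:2]=[N+:7]=[N-:6]>>C[n:4]1[c:1](-c2ccc(-c3ccco3)cc2)[n:2][n:7][n:6]1`: N4-N6 is the one bond to make, with none to break. Reading the left side atom by atom: C1 carries N4 through a double bond, N2 through a single bond, and a benzene ring that has a furan ring at its para position. N4 also bears the methyl group. The azide chain runs N2, N7, N6, with a positive formal charge on N7 and a negative one on N6. N6 is the terminal atom of that chain, and N4-N6 closes the ring through N4, C1, N2, N7 and N6. On the right, the product holds a five-membered ring of one carbon and four nitrogens, and the drawn charges are gone. The methyl group sits on a ring nitrogen and the benzene ring on the ring carbon. N4-C1 and N2-N7 are drawn double on the left and drop to single bonds in the ring, and C1-N2 gains double-bond character. The step drawn here, read from left to right, is an azide-tetrazole ring closure.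

Two conventions for the numbers. For the bonds, bond orders are Wiberg bond orders in the IAO basis. For the energies, barriers are counted from the minimum at the reactant end of the path; unless something else is named they are given in electronic energy, in the gas phase, at B3LYP-D3(BJ)/def2-SVP.

Now the path, walked from the reactant end. The bond to watch is N4-N6, the one that is new. At 1% of the stretch of the path in which the bonds change the electronic energy at B3LYP-D3(BJ)/def2-SVP in the gas phase is 9.7 kcal/mol above the minimum at the reactant end of the path, with N4-N6 at 2.53 Å (bond order 0.11).

Where does the transition state lie? The transition state comes at 31% of the stretch of the path in which the bonds change, and judged by how far the bond changes have come, the transition state is early. How high does the path go there? The calculation gives a barrier in electronic energy above the minimum at the reactant end of the path at B3LYP-D3(BJ)/def2-SVP in the gas phase that comes to 12.9 kcal/mol. Beside it stands a barrier in electronic energy above the minimum at the reactant end of the path at ωB97M-V/def2-TZVP//B3LYP-D3(BJ)/def2-SVP in the gas phase that comes to 13.8 kcal/mol.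

In how many stages do the bonds change? Along the path the bonds change in one stage. And where along the stretch does N4-N6 get to the middle of its change? N4-N6 reaches half of its change at 58% of the stretch of the path in which the bonds change.

Now N4 and N6 once again, with the ring on the right in mind. At 95% of the stretch of the path in which the bonds change the electronic energy at B3LYP-D3(BJ)/def2-SVP in the gas phase is 11.3 kcal/mol below the minimum at the reactant end of the path, with N4-N6 at 1.46 Å (bond order 1.10). At 95% of that stretch the path is not yet at its end: the energy there lies 7.0 kcal/mol above the minimum at the product end of the path. The step comes out with a reaction energy of -18.3 kcal/mol in electronic energy between the minima at the two ends of the path at B3LYP-D3(BJ)/def2-SVP in the gas phase.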